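Let us start with what the forecaster can see, and what not. It sees the two drawn structures, the list of bonds that change, and the method; it sees no number from the calculation. On the board we have the reactant `O[c:5]1[c:9](O)[c:2](O)[nH][c:8]1O` and the product `O[C:5]1=[C:9](O)[C:2]2(O)N[C:8]12O`. The reactant is a five-membered ring of four carbons and one nitrogen, with a hydroxyl group on every carbon. C2 and C8 are the two carbons bonded to the nitrogen. In the product these two carbons are joined, so the new bond C8-C2 forms across the ring. That gives a three-membered ring of C2, the nitrogen and C8, fused to a four-membered ring of C2, C8, C5 and C9, with one double bond drawn between C5 and C9.

Now the reasoning from the structures alone. The forecaster reasoned that the flat ring would give up all of its cyclic stabilization, and that two small rings would have to be built at a cost. It thought the hydroxyl groups would give only some help at the two new quaternary carbons and at the remaining double bond. The product should therefore lie high above the reactant, and the barrier was expected to exceed that gap since the ring would need to pucker before bonding begins. From an energy-costly step the forecaster inferred a late transition state. It pictured a new bond that would be largely made there, yet would still be stretched beyond an ordinary single bond.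

We turn to the geometry. At the saddle point the calculation gives C8-C2 at 1.86 Å at the transition state, and it finds a single imaginary frequency of 348i cm-1. On this distance: the blind forecast of 1.95 Å for C8-C2 at the transition state is 0.09 Å longer than the calculated value and counts as a hit. For reference, the calculation puts C8-C2 at 1.47 Å at the product end of the path.

Next we ask how far the bonding has come, and we need a convention: the charges are IAO charges and the bond orders are of Wiberg's kind, in the IAO basis. The calculation gives C8-C2 with a bond order of 0.55 at the transition state, and C8-C2 has covered 56% of the way to its product bond order. Around the four-membered ring it gives C8-C5 with a bond order of 0.98, C2-C9 with a bond order of 0.97 and C5-C9 with a bond order of 1.65. As for the course of the path, along the path the bonds change in one stage. The two carbons that join can also be looked at by charge. The calculation gives 0.15 e on C8 at the reactant end of the path and 0.02 e on C8 at the transition state. For the other carbon it gives 0.22 e on C2 at the reactant end of the path and 0.35 e on C2 at the transition state. On the position of the saddle point along the path: the blind forecast that the transition state would be late does not hold: the transition state is central.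

That leaves the energies, and again a convention comes before them: barriers are counted from the minimum at the reactant end of the path; unless something else is named they are given in electronic energy, in the gas phase, at B3LYP-D3(BJ)/def2-SVP. Between the two ends the calculation gives a 66.9 kcal/mol reaction energy in electronic energy between the minima at the two ends of the path at B3LYP-D3(BJ)/def2-SVP in the gas phase. For the climb to the saddle point the calculation gives a barrier in electronic energy above the minimum at the reactant end of the path at B3LYP-D3(BJ)/def2-SVP in the gas phase that comes to 81.0 kcal/mol. On the height: the blind forecast of 65.0 kcal/mol for the barrier in electronic energy above the minimum at the reactant end of the path at B3LYP-D3(BJ)/def2-SVP in the gas phase lies 16.0 kcal/mol under the calculated value. This step's reaction energy is better taken from ωB97M-V/def2-TZVP, which on the same geometries gives +59.7 kcal/mol.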